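`N#C[S@:1]([S:7][CH3:4])=[O:5]>>[CH2:4]=[S:7].N#C[S:1][OH:5]`

`C[S@@:1]([S:7][CH3:4])=[O:5]>>[CH2:4]=[S:7].C[S:1][OH:5]`

Taken from left to right as drawn, each of the two reactions is a syn elimination of a thiosulfinate over five centres, giving a thiocarbonyl compound and a sulfenic acid.

The single change between the two structures is the group on S1: a cyano group in the cyano member, a methyl group in the methyl member. The left-hand side of each reaction is one molecule, in which S1 carries that group, a double bond to O5 and a single bond to S7, and S7 is bonded to C4, a carbon with three hydrogens, H4 among them. The right-hand side is two molecules: the thiocarbonyl compound, made up of C4 and S7 with two hydrogens, and the sulfenic acid, which holds S1, O5 and H4. In both members the right-hand side has the H4-O5 bond, which the left-hand side lacks; H4-C4 and S7-S1 are gone. C4-S7 rises to a double bond, and S1-O5 drops to a single bond. On both sides the changed group stands on S1, itself an atom whose bonds change.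

Lower means further towards the negative; at 1.0 kcal/mol or less apart, two reaction energies are too close to call; the structures of reactants and products were optimised once, at B3LYP-D3(BJ)/def2-SVP, and their harmonic frequencies come from that level too; neither the level nor the medium changes: each number is a reaction energy at B3LYP-D3(BJ)/def2-SVP in the gas phase; right-hand side less left-hand side, taken between the separate, relaxed molecules of the two sides: that is either member's reaction energy; in the free energies the temperature is 298.15 K and each molecule is an ideal gas at 1 atm; where one molecule becomes two, vibration is traded for the free motion of a further molecule, and the entropy so gained puts the reaction energy in free energy below the electronic one.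

In electronic energy the reaction energy of the cyano member is 10.8 kcal/mol and that of the methyl member 21.3 kcal/mol; the two differ by 10.5 kcal/mol, with the cyano member the lower.

The cyano member's reaction energy in free energy amounts to -2.2 kcal/mol, the methyl member's to 7.7 kcal/mol; the difference comes to 9.9 kcal/mol, and the lower value belongs to the cyano member.

The difference, the methyl member's reaction energy less the cyano member's, is what a formal exchange would cost or give: the methyl member's reaction forwards together with the cyano member's backwards.

From electronic energy to free energy, -13.0 kcal/mol is the shift of the cyano member's reaction energy and -13.6 kcal/mol that of the methyl member's; the difference reads +10.5 kcal/mol in electronic energy and +9.9 kcal/mol in free energy and so changes by 0.6 kcal/mol.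

The count for this class covers 82 pairs built from 64 reactions: signs aside, the median is 13.8 kcal/mol for a reaction energy's shift and 0.3 kcal/mol for a difference's change, and 0.7 kcal/mol bounds the change in eight pairs out of ten; a lower member is named in electronic energy in 65 pairs; in free energy that member stays lower in 63, gives way in none, and the call is too close in 2; this pair was itself counted for the class.

For one more pair from the class, the difference in free energy can be put equal to the one in electronic energy, a rule that is off by 0.7 kcal/mol or less eight times out of ten; the ranking is kept in 63 of 65 ranked pairs; single reaction energies are shifted at least twice as much, 13.8 kcal/mol against 0.3 kcal/mol in the median; what is measured is the change of the kind of energy, not the error of the harmonic treatment.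

Held against that rule, this pair's difference changes by 0.6 kcal/mol, within the rule's 0.7 kcal/mol; the cyano member stays the lower member, in electronic energy and in free energy.

How often such an estimate holds was counted on some computed cases of the class; for further cases it may hold less often.

The def2-SVP basis is too small for the bonds of oxidised sulfur. B3LYP-D3(BJ)/def2-SVP puts the electronic reaction energies too low: on the same geometries ωB97M-V/def2-TZVP gives +17.5 kcal/mol for the cyano member and +26.2 kcal/mol for the methyl member. In free energy that makes +4.5 kcal/mol for the cyano member, which is uphill, not downhill.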